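Let us start at the board with what is drawn. `O=[C:2]=[CH2:6].C[Si](C)(C)[C:4]#[CH:9]>>C[Si](C)(C)[C:4]1=[CH:9][CH2:6][C:2]1=O` On the left we have two small molecules. In the first, C2 carries the oxygen and sits doubly bonded to C6, a methylene end. In the second, the trimethylsilyl group sits on C4, and C9 at the far end of the triple bond carries one hydrogen. On the right we have a four-membered ring with a ketone in it. Reading round that ring, we pass C2, C4, C9 and C6, so the silicon group ends up on the carbon next to the carbonyl carbon. Two new bonds form, C6-C9 and C2-C4. C6-C2 drops to a single bond, and C4-C9 is drawn triple on the left and double on the right.

The step drawn here, read from left to right, is a [2+2] cycloaddition of a ketene with an alkyne to a cyclobutenone.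

Now, what do we mean when we say the barrier of this step? How high is it, from which zero do we count, and what becomes of the number when we change the method on the same structures?

What follows is electronic energy at ωB97M-V/def2-TZVP on geometries from B3LYP-D3(BJ)/def2-SVP in the gas phase wherever nothing else is named, with each barrier counted from the separated molecules. With that convention in place, this saddle point carries a barrier in electronic energy above the separated molecules at ωB97M-V/def2-TZVP//B3LYP-D3(BJ)/def2-SVP in the gas phase that comes to 29.9 kcal/mol.

Next, the zero. The two molecules can also sit side by side as a complex, and that minimum is a starting point of its own. Taking it as our zero, the same saddle point carries a barrier in electronic energy above the complex of the two partners at ωB97M-V/def2-TZVP//B3LYP-D3(BJ)/def2-SVP in the gas phase that comes to 33.4 kcal/mol. How far apart do the two zeros lie for the method that made the geometries? Counted from the complex of the two partners the barrier in electronic energy at B3LYP-D3(BJ)/def2-SVP in the gas phase is 5.3 kcal/mol higher than counted from the separated molecules. One caution: in a basis of this size each partner borrows the other's basis functions once the two are close, which lowers the complex and the transition state by a few kcal/mol against the separated molecules (basis-set superposition).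

Let us now hold the structures still and change the method alone. Keeping the structures of the saddle point and of the minima on both sides as B3LYP-D3(BJ)/def2-SVP gave them, the barrier in electronic energy above the separated molecules in the gas phase is 23.5 kcal/mol at B3LYP-D3(BJ)/def2-SVP, 26.7 kcal/mol at ωB97X-D/def2-SVP, 30.0 kcal/mol at ωB97X-D/def2-TZVP and 29.9 kcal/mol at ωB97M-V/def2-TZVP. We can take the shifts one at a time. In electronic energy in the gas phase, the change from B3LYP-D3(BJ)/def2-SVP to ωB97X-D/def2-SVP//B3LYP-D3(BJ)/def2-SVP raises the barrier, counted from the separated molecules, by 3.2 kcal/mol. In electronic energy in the gas phase, the change from B3LYP-D3(BJ)/def2-SVP to ωB97X-D/def2-TZVP//B3LYP-D3(BJ)/def2-SVP raises the barrier, counted from the separated molecules, by 6.5 kcal/mol.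

Where does the step lead? It ends at the ring `C[Si](C)(C)C1=CCC1=O`. The step shows a reaction energy of -27.9 kcal/mol in electronic energy between the minima at the two ends of the path at ωB97M-V/def2-TZVP//B3LYP-D3(BJ)/def2-SVP in the gas phase. The same step shows a reaction energy of -30.4 kcal/mol in electronic energy between the minima at the two ends of the path at B3LYP-D3(BJ)/def2-SVP in the gas phase.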